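`C[N-:7][N+:6]#[C:4]c1ccc([N+](=O)[O-])cc1.[CH:5]#[CH:9]`

Bonds to make: C4-C5 and N7-C9; bonds to break outright: none, going by this drawing: `C[N-:7][N+:6]#[C:4]c1ccc([N+](=O)[O-])cc1.[CH:5]#[CH:9]>>C[n:7]1[n:6][c:4](-c2ccc([N+](=O)[O-])cc2)[cH:5][cH:9]1`.

The step drawn here, read from left to right, is a 1,3-dipolar cycloaddition of a nitrile imine to an alkyne.

The nitrile imine on the left is a chain of three reacting atoms, C4, N6 and N7. C4 is triple-bonded to N6, N6 is singly bonded to N7, and the drawing puts a formal plus charge on N6 and a formal minus charge on N7. C4 carries a para-nitrophenyl ring and N7 carries a methyl group. Its partner is acetylene: two carbons, C5 and C9, joined by a triple bond, each with one hydrogen and nothing else. C5 and C9 are equivalent in the drawing, so acetylene offers no choice of end.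

The right-hand side is a single molecule, a pyrazole: a five-membered ring with two neighbouring nitrogens and three carbons. Its ring runs N7, N6, C4, C5, C9 and closes on N7. C4-C5 forms between the aryl-bearing carbon of the nitrile imine and one acetylene carbon. N7-C9 forms between the methyl-bearing nitrogen and the other acetylene carbon. In the Kekulé drawing of the ring, C4-N6 drops to a double bond. In that same drawing, C5-C9 drops to a double bond as well. The formal charges on N6 and N7 are absent from the product as drawn.

Each reaction energy is taken between the separate, relaxed molecules of the two sides; electronic energies in the gas phase are used throughout; both levels are run on one set of geometries, from B3LYP-D3(BJ)/def2-SVP.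

The reaction energy of this step is -116.0 kcal/mol at B3LYP-D3(BJ)/def2-SVP, -108.0 kcal/mol at B3LYP-D3(BJ)/def2-TZVP: a shift of +8.0 kcal/mol.

Among the 384 steps counted for this class, shifts run from +7.9 kcal/mol to +10.2 kcal/mol in eight cases of ten, with a median of +8.7 kcal/mol; this step, one of those counted, lies inside that span.

On a further step of the class, add 8.7 kcal/mol to its reaction energy at B3LYP-D3(BJ)/def2-SVP to estimate the one at B3LYP-D3(BJ)/def2-TZVP; 1.5 kcal/mol is the margin, that span's farthest reach from its median; it is the shift's spread that the margin measures: how near either level comes to the true value is another matter.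

Applied to this step, the rule turns -116.0 kcal/mol into -107.3 kcal/mol (plus 8.7 kcal/mol); at B3LYP-D3(BJ)/def2-TZVP the calculation gives -108.0 kcal/mol, a gap of 0.7 kcal/mol, inside the margin.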